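Student: How do I follow this ring closure along its path, from the open chain to the ring?

Tutor: Begin with the drawing, and read it slowly: `CC(C)[C:9]#[N+:5][N-:7][CH:4]=[CH2:3]>>CC(C)[C:9]1=[N:5][N:7]=[CH:4][CH2:3]1`. On the left stands an open chain of five atoms, C9, N5, N7, C4 and C3, with an isopropyl group on C9. C9 carries that group and a triple bond to N5. N5 bears the formal plus charge, and N7, bonded to it, bears the formal minus charge. N7 is also bonded to C4, which bears one hydrogen, and C4 is double-bonded to C3, a methylene end with two hydrogens. So the two ends of the chain are C9, with its branched group, and C3, with hydrogens alone.

On the right the drawn product has a five-membered ring and carries no formal charges. Reading round that ring from C9, you meet N5, N7, C4, C3 and then C9 again. C9 is double-bonded to N5, N7 is double-bonded to C4, and C3 is the methylene between C4 and C9. The bond that forms is C9-C3, which joins the ends of the chain. In the same step C4-C3 drops to a single bond and N7-C4 rises to a double bond. C9-N5 is drawn triple on the left and double on the right.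

As drawn, from left to right, this step is a 1,5-electrocyclisation of an N-vinyl nitrile imine. Along the path the bonds change in one stage.

Now to the path, with two conventions. For the energies, barriers are counted from the minimum at the reactant end of the path; unless something else is named they are given in electronic energy, in the gas phase, at B3LYP-D3(BJ)/def2-SVP. For the bonds, the bond orders are of Wiberg's kind, in the IAO basis and the charges are IAO charges.

The bond to watch is C9-C3. How long is C9-C3 at the point we inspect, and where does the energy stand there? 25% into the stretch of the path in which the bonds change, the electronic energy at B3LYP-D3(BJ)/def2-SVP in the gas phase stands at 17.3 kcal/mol above the minimum at the reactant end of the path; C9-C3 is 2.44 Å long (bond order 0.28).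

Now the saddle point. Where does the transition state lie? The transition state lies at 30% of the stretch of the path in which the bonds change. Judged by how far the bond change has come at the transition state, 26% (under 40% early, over 60% late), the transition state is early; the per cent of the stretch says where it lies on the way, which is another measure.

How high does it stand? The calculation gives a 17.5 kcal/mol barrier in electronic energy above the minimum at the reactant end of the path at B3LYP-D3(BJ)/def2-SVP in the gas phase. Beside it stands a 13.9 kcal/mol barrier in electronic energy above the minimum at the reactant end of the path at ωB97M-V/def2-TZVP//B3LYP-D3(BJ)/def2-SVP in the gas phase.

Look again at the atoms C9 and C3, on the other side of the transition state. What length does C9-C3 have there, and where is the energy? 76% into the stretch of the path in which the bonds change, the electronic energy at B3LYP-D3(BJ)/def2-SVP in the gas phase stands at 6.6 kcal/mol below the minimum at the reactant end of the path; C9-C3 is 1.90 Å long (bond order 0.83).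

At 76% of that stretch the path is not yet at its end: the energy there lies 30.5 kcal/mol above the minimum at the product end of the path. The step as a whole carries a -37.1 kcal/mol reaction energy in electronic energy between the minima at the two ends of the path at B3LYP-D3(BJ)/def2-SVP in the gas phase. On the same geometries the more reliable ωB97M-V/def2-TZVP gives this step a reaction energy of -48.5 kcal/mol.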